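For the step `COC[S:9]C.C[C:1](=[O:8])[O:5][OH:4]>>COC[S@@:9](C)=[O:4].C[C:1]([OH:8])=[O:5]`, which bonds change, and what correction and what margin belong to its barrier?

S9-O4 and H4-O8 have to be made, and O4-H4 and O4-O5 have to be broken. As drawn, from left to right, this step is an oxidation of a sulfide or thiophene at sulfur by a peracid.

The sulfide is an open chain. S9 is neutral and bears two carbons: a methyl group and a methylene carbon, and that methylene carbon carries a methoxy group. S9 has no bond to oxygen in this molecule. The ether oxygen of the methoxy group carries no label and stands in none of the bonds that change.

The peracid is peracetic acid. C1 bears a methyl group, a double bond to O8 and a single bond to O5. O5 is bonded to O4, and O4 carries H4, so the chain reads C1, O5, O4, H4, with the peroxide link O4-O5 in its middle. Neither molecule has a ring or a formal charge as drawn.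

Two bonds form and two break, all four of them at O4 or H4 or both. O4 gives up its bonds to O5 and to H4 and is bonded to S9 in the product. The former H4 is bonded to O8, the oxygen that carried the double bond to C1. C1-O8 drops to a single bond, and O5-C1 rises to a double bond, while C1 keeps its methyl group.

New in the products are the S9-O4 bond, drawn double, which gives a sulfoxide with S9 as a stereocentre bearing methyl, methoxymethyl and O4, and the H4-O8 bond, which gives acetic acid with O5 as its doubly bonded oxygen.

In this class two molecules meet at the saddle point; level, geometries and harmonic frequencies: B3LYP-D3(BJ)/def2-SVP; ideal gases, 298.15 K, 1 atm each; barriers count from the separated molecules. Added here are the changes in zero-point energy and thermal enthalpy and the entropy term, which is minus the temperature times the change in entropy. The barrier goes from 5.7 kcal/mol in electronic energy to 16.0 kcal/mol in free energy: by +10.3 kcal/mol. Two molecules become one unit at the saddle point, so free motion turns into vibration: the entropy term alone comes to +10.4 kcal/mol. Four in five of 69 counted reactions of the class show a correction from +9.8 kcal/mol to +11.9 kcal/mol, median +10.5 kcal/mol; here it lies inside that range. Adding 10.5 kcal/mol to the electronic barrier of each of these reactions gave the one in free energy to within 1.4 kcal/mol in at least four cases in five: the margin to keep. This reaction's own sum, 16.2 kcal/mol, misses the computed 16.0 kcal/mol by 0.2 kcal/mol: inside the margin.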